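Trust only the drawing to begin with: `C[C@@:1](N)([C@@H:8](N)O)[C@@H:2](C)[OH:5]>>C[C@:1](N)([OH:5])[C@H:2](C)[C@@H:8](N)O`. In the reactant, C1 carries a methyl group, an amino group, C8 and C2. C2, its neighbour, carries a methyl group, a hydrogen and the hydroxyl oxygen O5. C8 carries an amino group, a hydroxyl group and a hydrogen. On the right of the arrow, O5 sits on C1 and C8 sits on C2. So C1-C8 and C2-O5 break, while C8-C2 and C1-O5 form, and the reacting atoms make a ring of four atoms at the transition state.

The forecaster pictured a swap of O5 and C8 in opposite directions. The forecaster reasoned that this swap would be costly, because two bonds would have to be partly broken while two new ones would be only partly made. It thought the amino group on C1 would help a little. It reasoned that the cheapest start would be a stretch of C1-C8, since the amino group would stabilise a developing cation at C1. It expected O5 to swing toward C1 only after that loosening, and it pictured a path in two stages. It concluded that the two sides would be similar enough for a central transition state.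

So much for expectation. Every number from here on stands on one convention: the level is B3LYP-D3(BJ)/def2-SVP in the gas phase and the energies are given in electronic energy, unless something else is named; a barrier is counted from the minimum at the reactant end of the path. Bond orders are Wiberg bond orders in the IAO basis.

Where does the transition state lie? The transition state lies at 43% of the stretch of the path in which the bonds change. As to its position by the other measure, the blind forecast that the transition state would be central holds: the four forming and breaking bonds have made 49% of their change in bond order at the transition state, on average: by that measure (under 40% early, over 60% late) it is central; where it lies on the way, in per cent of the stretch, is another measure. And what do C1-C8, C2-O5, C8-C2 and C1-O5 look like at that saddle? 43% into the stretch of the path in which the bonds change, the electronic energy at B3LYP-D3(BJ)/def2-SVP in the gas phase stands at 92.3 kcal/mol above the minimum at the reactant end of the path; C8-C2 is 2.19 Å long (bond order 0.34), C1-O5 is 2.35 Å long (0.10), C1-C8 is 2.42 Å long (0.18), C2-O5 is 2.03 Å long (0.31).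

How high is the climb to it? The climb comes out as a 96.8 kcal/mol barrier in electronic energy above the minimum at the reactant end of the path at ωB97M-V/def2-TZVP//B3LYP-D3(BJ)/def2-SVP in the gas phase. The path's own barrier is a 92.3 kcal/mol barrier in electronic energy above the minimum at the reactant end of the path at B3LYP-D3(BJ)/def2-SVP in the gas phase. The blind forecast of 48.0 kcal/mol for the barrier in electronic energy above the minimum at the reactant end of the path at B3LYP-D3(BJ)/def2-SVP in the gas phase was 44.3 kcal/mol too low.

Which bond at C1 moves first, C1-C8 or C1-O5? The blind forecast that C1-C8 would change before C1-O5 along the path holds: along the path C1-O5 lags behind C1-C8. Where does C1-C8 pass the middle of its change? C1-C8 reaches half of its change at 27% of the stretch of the path in which the bonds change. And C1-O5? C1-O5 reaches half of its change at 69% of that stretch. What of O5 between its two carbons? Along the path C1-O5 lags behind C2-O5. How many stages does the path run through? The blind forecast that the path would run in two stages does not hold: the path has a single stage.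

Now the far side: what is left of C1-C8 and C2-O5 at the last point of the stretch, and how far have C8-C2 and C1-O5 come? 100% into the stretch of the path in which the bonds change, the electronic energy at B3LYP-D3(BJ)/def2-SVP in the gas phase stands at 20.3 kcal/mol above the minimum at the reactant end of the path; C8-C2 is 1.56 Å long (bond order 0.96), C1-O5 is 1.74 Å long (0.73), C1-C8 is 2.63 Å long (0.00), C2-O5 is 2.43 Å long (0.01). The point at 100% of that stretch is not the path's end: its energy stands 23.2 kcal/mol above the minimum at the product end of the path. The calculation gives a reaction energy of -2.9 kcal/mol in electronic energy between the minima at the two ends of the path at B3LYP-D3(BJ)/def2-SVP in the gas phase.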